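`CCOC(=O)/[CH:1]=[CH:6]\[O:9][CH2:2][C:7]#[CH:8]`

The ester group sits on C1 and the ether oxygen O9 on its neighbour C6: `CCOC(=O)/[CH:1]=[CH:6]\[O:9][CH2:2][C:7]#[CH:8]>>CCOC(=O)[C@H:1]([CH:8]=[C:7]=[CH2:2])[CH:6]=[O:9]`. C1 and C6 share a double bond. On the other side of O9 comes the methylene carbon C2, then the alkyne carbons C7 and C8, with C8 at the open end of the triple bond. From the drawing, C1-C8 forms and O9-C2 breaks, C6-O9 and C2-C7 rise to double bonds, C7-C8 drops to a double bond and C1-C6 drops to a single bond. In the drawn product C1 carries the ester group, an aldehyde at C6 and the allene through C8. As drawn, from left to right, this step is a propargyl Claisen-type [3,3]-sigmatropic rearrangement to an allene.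

The forecaster reasoned that one cyclic transition state would carry the whole change with no intermediate, so the path should run in one stage. It reasoned that the ester group on C1 would polarise the reacting atoms, so O9-C2 should change before C1-C8. The barrier was expected to be raised by the alkyne carbon C8, which would be a poorer bonding partner than an alkene end, and the polarisation should trim it a little. The transition state should be central, neither notably early nor late.

Now the path itself. Unless something else is named, an energy here is an electronic energy at B3LYP-D3(BJ)/def2-SVP in the gas phase, and a barrier is counted from the minimum at the reactant end of the path. By bond order is meant the Wiberg bond order in the IAO basis, by charge the IAO charge. The atoms to watch are C1 and C8 on one side and O9 and C2 on the other, and at 4% of the stretch of the path in which the bonds change the electronic energy at B3LYP-D3(BJ)/def2-SVP in the gas phase is 14.6 kcal/mol above the minimum at the reactant end of the path, with C1-C8 at 2.54 Å (bond order 0.06), O9-C2 at 1.48 Å (0.86).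

Where does the transition state lie? The transition state lies at 38% of the stretch of the path in which the bonds change. The blind forecast that the transition state would be central does not hold: judged by how far the bond changes have come, the transition state is early.

How high is the climb to it? The calculation gives a barrier of 28.3 kcal/mol in electronic energy above the minimum at the reactant end of the path at ωB97M-V/def2-TZVP//B3LYP-D3(BJ)/def2-SVP in the gas phase. Beside it stands a barrier of 25.5 kcal/mol in electronic energy above the minimum at the reactant end of the path at B3LYP-D3(BJ)/def2-SVP in the gas phase. The blind forecast of 30.0 kcal/mol for the barrier in electronic energy above the minimum at the reactant end of the path at B3LYP-D3(BJ)/def2-SVP in the gas phase was 4.5 kcal/mol too high.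

Do C1-C8 and O9-C2 change together or one after the other? O9-C2 reaches half of its change at 42% of the stretch of the path in which the bonds change, and C1-C8 reaches half of its change at 47% of that stretch. The blind forecast that O9-C2 would change before C1-C8 along the path stays open: the calculation does not settle it. As for the profile, the forecast that the path would run in one stage holds: the path runs in one stage.

Turning once more to C1-C8 and O9-C2, at 99% of the stretch of the path in which the bonds change the electronic energy at B3LYP-D3(BJ)/def2-SVP in the gas phase is 6.1 kcal/mol below the minimum at the reactant end of the path, with C1-C8 at 1.56 Å (bond order 0.91), O9-C2 at 2.47 Å (0.03). At 99% of that stretch the path is not yet at its end: the energy there lies 15.0 kcal/mol above the minimum at the product end of the path. The step as a whole comes to a reaction energy of -21.1 kcal/mol in electronic energy between the minima at the two ends of the path at B3LYP-D3(BJ)/def2-SVP in the gas phase.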